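The groups on and next to the reacting atoms can be read directly from the drawn reaction, `C[CH:9]=[C:3]=O.C[Si](C)(C)CC[CH:4]=[O:8]>>C[Si](C)(C)CC[C@@H:4]1[C@@H:9](C)[C:3](=O)[O:8]1`. As drawn, from left to right, this step is a [2+2] cycloaddition of a ketene with a carbonyl compound to a beta-lactone. The ketene is a chain of three heavy atoms, C9, C3 and the oxygen on C3, joined by two consecutive double bonds. C9 carries a methyl group and one hydrogen. C3 carries no further group: its two neighbours are C9 and its oxygen. The other molecule is an aldehyde. Its carbonyl carbon, C4, carries one hydrogen and a chain of two methylene groups, and this chain ends in a trimethylsilyl group. O8 is the carbonyl oxygen and bears nothing else. The methyl group therefore stands directly on one reacting carbon and the silyl-bearing chain on the other, while the silicon atom itself lies outside the set of reacting atoms.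

Two new bonds join the two molecules. C9-C4 forms between the methyl-bearing carbon of the ketene and the aldehyde carbon. C3-O8 forms between the central carbon of the ketene and the aldehyde oxygen. C9-C3 drops to a single bond, and C4-O8 drops to a single bond. The oxygen on C3 keeps its double bond and becomes the carbonyl oxygen of the product.

The drawn product holds a four-membered ring of three carbon atoms and one oxygen atom. Going round it, C3 is bonded to C9, C9 to C4, C4 to O8 and O8 back to C3. C3 is thus the carbonyl carbon of the ring, and O8 is the ring oxygen. C9 keeps its methyl group and its hydrogen, and C4 keeps its hydrogen and the silyl-bearing chain. Both are stereocentres in the product, and the drawing gives each a defined configuration. The methyl group and the silyl-bearing chain stand on adjacent ring carbons. How far have C9-C4 and C3-O8 come at the saddle point of this step, and where does that place the step among its like?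

Counted from the complex of the two partners, the energies are electronic, at B3LYP-D3(BJ)/def2-SVP in the gas phase; how far a bond has come is measured by the share made of its change in Wiberg bond order from end to end of the path. 23.2 kcal/mol up to the saddle point, -29.3 kcal/mol from end to end of the path. At the saddle point C9-C4 measures 2.42 Å (bond order 0.29) and C3-O8 measures 1.69 Å (bond order 0.52). At the saddle point the two forming bonds have come 39% of their way on the mean; its class, 342 steps computed alike, has a median of 34%, with eight of ten from 29% to 41%: this step lies inside that span. Up to a reaction energy of -30.7 kcal/mol, their median, these steps make up the more downhill half, with saddle points at a median of 32%; the other half at 36%: 4 points apart, the more downhill half the less far along, but step by step the tie is weak (a correlation of +0.33 between reaction energy and progress; under +0.50): in this class the two halves do not part clearly; this step is of the less downhill half. The 87 classes computed alike, cut in three by their median reaction energies: in the most downhill third (-107.9 kcal/mol to -31.5 kcal/mol) the classes' saddle points lie at a median of 27%, in the middle third at 39%, in the third at the uphill end (-9.5 kcal/mol to +39.7 kcal/mol) at 51%; this step's class, at -30.7 kcal/mol, is of the middle third; for related steps textbooks know this direction, the more downhill the earlier the saddle point, as the Hammond postulate. Within 7 points of the median of this step's class: there lie eight of ten or more of its steps, and so much a next step of the class has to allow for.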